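In `CC[CH:4]=[C:6]=O.O=[C:3]=[CH:2]F>>CC[C@H:4]1[C:6](=O)[C@H:2](F)[C:3]1=O`, which bonds have to be made and broken between the labelled atoms C4, C6, C2 and C3, and how is the barrier of that step to be read?

The step drawn here, read from left to right, is a [2+2] cycloaddition of two ketenes to a cyclobutane-1,3-dione.

C4-C3 and C6-C2 are the two bonds that form. C4-C6 drops to a single bond, and C2-C3 drops to a single bond. The drawing shows no pair of atoms parted outright: C4 and C6 remain joined, and C2 and C3 remain joined.

The first molecule, `CC[CH:4]=[C:6]=O`, is ethylketene. Its reacting unit is a chain of three atoms running from C4 through C6 to an oxygen, with a double bond at each link. C4 bears an ethyl group and one hydrogen, and C6 bears nothing beyond its two double bonds. The second molecule, `O=[C:3]=[CH:2]F`, is fluoroketene. Here C2 is doubly bonded to C3, and C3 is doubly bonded to its oxygen. C2 bears a fluorine atom and one hydrogen.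

Each new bond joins the substituted carbon of one ketene to the carbonyl carbon of the other: C4, with the ethyl group, bonds to C3, and C2, with the fluorine, bonds to C6. Both oxygen atoms stay doubly bonded to their carbons, and their bonds stand outside the list of changes.

The product, `CC[C@H:4]1[C:6](=O)[C@H:2](F)[C:3]1=O`, has a new four-membered carbon ring, in the sequence C4, C6, C2, C3. C6 and C3 stand opposite each other in it as ketone carbons, and C4 and C2 each lie between them, as drawn with a defined configuration at each of these two atoms.

Both barriers count from the separated molecules, at B3LYP-D3(BJ)/def2-SVP in the gas phase, with geometries and harmonic frequencies of that level; in this class two molecules meet at the saddle point. Zero-point energy is what a molecule's vibrations keep at absolute zero; a barrier takes in its change from starting point to saddle point. A correction of +1.5 kcal/mol leads from 3.7 kcal/mol in electronic energy to 5.2 kcal/mol with zero-point energy. 99 reactions of the class are counted: their median correction is +1.2 kcal/mol, and four of five run from +0.7 kcal/mol to +1.7 kcal/mol. For a further reaction of the class: its electronic barrier plus 1.2 kcal/mol, margin 0.5 kcal/mol: enough in at least four of five counted reactions. Here: 4.9 kcal/mol by the sum, 5.2 kcal/mol by the calculation: 0.3 kcal/mol apart, inside the margin.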